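The drawing `N1[CH2:9][C@@H:4]1[CH2:8][CH:2]=[O:3]>>N1[CH:9]=[CH:4]1.[OH:3][CH:2]=[CH2:8]` puts a three-membered nitrogen ring next to an aldehyde group, with one methylene carbon between them. In this step, as in every member of its class, a hydrogen-oxygen bond forms, a carbon-carbon bond breaks, a carbon-hydrogen bond breaks, two carbon-carbon single bonds become double bonds and a carbon-oxygen double bond becomes a single bond; the members are steps that start from one molecule, all from two public data sets and recomputed here. The sorting looks at the changing bonds and at which of them share an atom, at nothing beyond in the molecule; the members hold up to 10 non-hydrogen atoms.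

The ring of the reactant consists of a nitrogen that carries one hydrogen, the methylene carbon C9, with H9 as one of its two hydrogens, and C4, which carries one hydrogen and is the one stereocentre as drawn. Outside the ring, C4 bears C8, a methylene carbon, and C8 is bonded to the aldehyde carbon C2, which carries one hydrogen and the double bond to O3. The bonds of the reactant link O3, C2, C8, C4, C9 and H9 in an unbroken chain, in that order. The O3-H9 bond forms between the two ends of this chain and the C9-H9 bond breaks, with H9 passing from carbon to oxygen. The C8-C4 bond breaks, separating the side chain from the ring. The reacting atoms form a ring of six atoms at the saddle point. In `[CH:4]1=[CH:9]N1`, C4-C9 rises to a double bond within the ring, and C4 and C9 each bear one hydrogen. The side chain emerges as `[CH2:8]=[CH:2][OH:3]`, where C2-C8 rises to a double bond, O3-C2 drops to a single bond, O3 bears the former H9 and C8 is a methylene end.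

Both barriers are electronic energies in the gas phase, counted from the minimum at the reactant end of the path, on geometries from B3LYP-D3(BJ)/def2-SVP. At B3LYP-D3(BJ)/def2-SVP this step's barrier is 82.9 kcal/mol, at ωB97M-V/def2-TZVP 87.0 kcal/mol: a move by +4.1 kcal/mol. In its class, 32 steps computed alike, the same change comes to +6.4 kcal/mol in the median and to between +4.3 kcal/mol and +8.1 kcal/mol in eight of ten: this step lies under the lower end of that span. The barrier at B3LYP-D3(BJ)/def2-SVP with the class's median added came within 2.1 kcal/mol of the barrier at ωB97M-V/def2-TZVP in eight of ten or more of these steps: allow for as much on a next step of the class. Left as it stands, this step's 82.9 kcal/mol at B3LYP-D3(BJ)/def2-SVP lies 4.1 kcal/mol from its barrier at ωB97M-V/def2-TZVP; adding the median gives 89.3 kcal/mol and leaves 2.3 kcal/mol: outside the allowance. This step is one of the 32 steps counted.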